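Both paths start from the same two molecules, the azide `CC(C)(C)[N:8]=[N+:5]=[N-:6]` and the alkene `[CH2:7]=[C:4](C)OC`, and both end in a five-membered ring of three nitrogen atoms and two carbon atoms. In the azide, N8 carries the tert-butyl group, N5 stands in the middle of the chain and N6 is the terminal nitrogen. In the alkene, C4 carries the methoxy and methyl groups, and C7 is the methylene end. On either path, two new bonds join the ends of the azide chain to the two alkene carbons, C4-C7 drops to a single bond, N8-N5 drops to a single bond, and a double bond joins N5 and N6 in the ring.

The fork lies in the pairing of the ends. One way is `CC(C)(C)[N:8]=[N+:5]=[N-:6].CO[C:4](C)=[CH2:7]>>CO[C@@:4]1(C)[N:8](C(C)(C)C)[N:5]=[N:6][CH2:7]1`: N8-C4 forms and N6-C7 forms. The product `CO[C@:4]1(C)[CH2:7][N:6]=[N:5][N:8]1C(C)(C)C` has the substituted carbon C4 bonded directly to the substituted nitrogen N8, with C7 bonded to N6. The other way is `CC(C)(C)[N:8]=[N+:5]=[N-:6].CO[C:4](C)=[CH2:7]>>CO[C@:4]1(C)[N:6]=[N:5][N:8](C(C)(C)C)[CH2:7]1`: N8-C7 forms and N6-C4 forms. The product `CO[C@@:4]1(C)[CH2:7][N:8](C(C)(C)C)[N:5]=[N:6]1` has C4 bonded to the terminal nitrogen N6, and C7 stands between C4 and N8 in the ring. The drawn structures leave several matters open. How far has each new bond come at its transition state? How high is each barrier above the separated molecules? Which pairing carries the smaller barrier, and what differs between the two transition states?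

At each transition state the reacting atoms form a ring of five atoms. Progress along a bond is read from its bond order, and the bond orders are of Wiberg's kind, in the IAO basis, at B3LYP-D3(BJ)/def2-SVP. For the product `CO[C@:4]1(C)[CH2:7][N:6]=[N:5][N:8]1C(C)(C)C`, the saddle point shows N8-C4 at 2.28 Å and N6-C7 at 2.01 Å at the transition state of the substituted carbon at substituted nitrogen path. How far have these two bonds come? N8-C4 stands at 26% of its change in bond order, and N6-C7 stands at 46% of its change in bond order. For the product `CO[C@@:4]1(C)[CH2:7][N:8](C(C)(C)C)[N:5]=[N:6]1`, the saddle point shows N8-C7 at 2.12 Å and N6-C4 at 2.20 Å at the transition state of the substituted carbon at terminal nitrogen path. Here N8-C7 stands at 36% of its change in bond order, and N6-C4 stands at 34% of its change in bond order.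

With both saddle points in hand, the energies come in, and what follows is electronic energy at ωB97M-V/def2-TZVP on geometries from B3LYP-D3(BJ)/def2-SVP in the gas phase, with each barrier counted from the separated molecules, wherever nothing else is named. How high do the two saddle points stand? From the substituted carbon at substituted nitrogen path to the substituted carbon at terminal nitrogen path the barrier in electronic energy above the separated molecules at ωB97M-V/def2-TZVP//B3LYP-D3(BJ)/def2-SVP in the gas phase goes up by 6.1 kcal/mol, from 21.9 kcal/mol to 28.0 kcal/mol. On these numbers, the substituted carbon at substituted nitrogen path is favoured over the substituted carbon at terminal nitrogen path, of the paths computed.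

What sets the two transition states apart? Where do they stand along their paths? The transition state is early in both paths. Within each ring, how do the two new bonds compare? N6-C7 is further along than N8-C4 at the transition state of the substituted carbon at substituted nitrogen path, whereas at the transition state of the substituted carbon at terminal nitrogen path, N8-C7 and N6-C4 are about equally far along.

The two products differ as drawn as well. How do the reaction energies compare? The reaction energy in electronic energy between the separate, relaxed molecules of the two sides at ωB97M-V/def2-TZVP//B3LYP-D3(BJ)/def2-SVP in the gas phase on the substituted carbon at substituted nitrogen path, -25.7 kcal/mol, is higher than that on the substituted carbon at terminal nitrogen path, -26.8 kcal/mol. How far does the gap between the barriers hang on the method behind the energies? The barrier in electronic energy above the separated molecules at B3LYP-D3(BJ)/def2-SVP in the gas phase on the substituted carbon at terminal nitrogen path, 21.4 kcal/mol, is higher than that on the substituted carbon at substituted nitrogen path, 15.1 kcal/mol.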